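`Oc1c(N(CC)CC)ccc(C[C@H]2c3[c:8]([cH:7][c:3](OC)c(c3)OC)C(=O)O2)c1.[CH3:1]`

What barrier and what C7-C1 distance at the saddle point belong to the step `Oc1c(N(CC)CC)ccc(C[C@H]2c3[c:8]([cH:7][c:3](OC)c(c3)OC)C(=O)O2)c1.[CH3:1]>>[CH3:1][C@H:7]1[C:8]2C(=O)O[C@@H](Cc3ccc(c(O)c3)N(CC)CC)C2=CC(OC)=[C:3]1OC`?

At first sight the forecaster thought that attack on C7 would cost the ring its aromatic character. It reasoned that the new carbon-carbon sigma bond would pay for that loss, and that a real barrier should remain. The forecaster reasoned that attack at a carbon bearing only hydrogen should cost little. It expected C8 to be one of the main spin-bearing positions in the adduct. The forecaster argued that the unpaired electron could spread into the lactone carbonyl, and that part of this benefit should appear at the transition state. The forecaster assumed that a mildly nucleophilic methyl radical would also favour an acceptor-substituted ring position. The forecaster judged that the methoxy group on C3 would have a small effect because C3 should end up in the enol ether and, it mistakenly thought, away from the main spin sites; in fact C3, as an end of the delocalised cyclohexadienyl radical, is one of those sites. The forecaster concluded that these effects together would lower the barrier. It expected an early transition state for this addition, and that C7-C1 would stay long there.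

In kind, the step is an attack of a small carbon radical at a carbon of a six-membered aromatic ring.

For all that comes next, barriers count from the separated molecules, in gas-phase electronic energy. Both energies and geometries were produced by a neural network potential, OrbMol v2.

The addition has a barrier that comes to 5.0 kcal/mol. The blind guess of 6.5 kcal/mol for the barrier came out 1.5 kcal/mol too high. The step as a whole has a -20.7 kcal/mol reaction energy between the separate, relaxed molecules of the two sides. The barrier is that of one starting conformer.

Now the bonds at the attacked carbon. In the substrate C7 bears one hydrogen and stands in the ring between C8 and C3, with the lactone carbonyl on C8 and a methoxy group on C3. As drawn, the product has C7 joined by single bonds to C8, C3 and C1, with the unpaired electron on C8. The ring bond on the C8 side shows C8-C7 of length 1.39 Å at the path's reactant end, a C8-C7 distance of 1.42 Å at the saddle point and a C8-C7 distance of 1.49 Å at the product end of the path. The ring bond on the C3 side shows C7-C3 measuring 1.38 Å at the start of the path, a C7-C3 distance of 1.40 Å in the transition structure and a C7-C3 distance of 1.50 Å at the path's end. The product has C7-C1 measuring 1.55 Å at the product end of the path. The saddle point has C7-C1 at 2.20 Å at the transition state, and the forecast of 2.30 Å for C7-C1 ended up 0.10 Å too long. The potential was built to copy ωB97M-V/def2-TZVPD. A fit to DFT on similar steps raised the energy of the separated reactants by four tenths of a kcal/mol.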